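`Br[C:6]#[N+:8][O-:5].O=[N+]([O-])/[CH:9]=[CH:7]/C1CC1`

Look at the ring in which everything happens: five atoms, O5, N8, C6, C7 and C9, joined in that order and closed again at O5. To name the players, partner A is `[O-:5][N+:8]#[C:6]Br`, which bears O5, C6 and N8, and partner B is `O=[N+]([O-])/[CH:9]=[CH:7]/C1CC1`, which bears C7 and C9. What do the drawn structures ask for? C6-C7 forms and O5-C9 forms, two new bonds that tie the three-atom unit of partner A across the carbon-carbon double bond of partner B. C6-N8 drops to a double bond, and C7-C9 drops to a single bond.

Now look at the groups on the reacting atoms. C6 bears the bromine. C9 bears the nitro group, and C7 bears the cyclopropyl ring. The two ends of the alkene differ, and so do the two ends of partner A.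

How close have the partners come at the top of the path? The optimised saddle point shows 2.18 Å for C6-C7 and 2.32 Å for O5-C9 at the transition state. For contrast, the ring once closed has C6-C7 measuring 1.51 Å at the product end of the path and O5-C9 measuring 1.39 Å. How much bonding is there already? A word on terms: bond orders are Wiberg bond orders in the IAO basis and charges are IAO charges. With that settled, the bond order of C6-C7 at the transition state, 0.30, is larger than that of O5-C9, 0.20. Where between the two ends of the path does this point lie? By the calculation, the saddle point is early.

What does it cost to bend each partner into this shape? Here you need an energy convention: unless something else is named, an energy here is an electronic energy at B3LYP-D3(BJ)/def2-SVP in the gas phase, and a barrier is counted from the complex of the two partners. On the cost of bending, the electronic distortion energy of partner A at B3LYP-D3(BJ)/def2-SVP in the gas phase, 15.9 kcal/mol, is larger than that of partner B, 6.4 kcal/mol.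

How high is the climb itself? The computed answer is a barrier in electronic energy above the complex of the two partners at B3LYP-D3(BJ)/def2-SVP in the gas phase that comes to 12.7 kcal/mol. And where does the step end? At the isoxazoline, with a reaction energy in electronic energy between the minima at the two ends of the path at B3LYP-D3(BJ)/def2-SVP in the gas phase that comes to -41.1 kcal/mol. For steps of this kind the more reliable ωB97M-V/def2-TZVP puts the reaction energy about 10 kcal/mol lower than B3LYP-D3(BJ)/def2-SVP does, which would make it about -51 kcal/mol for this step.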